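I start with what the forecaster could see: the two drawn molecules, the list of bonds that change, the level and the medium. It saw no computed number. Let me name the molecules: partner A is `[CH2:7]=[C:5](C)N(C)C(C)=O`, which bears C5 and C7, and partner B is `C[C:3](=[O:9])[O:8][OH:1]`, which bears O1, C3, H1, O8 and O9. The whole step is `CC(=O)N(C)[C:5](C)=[CH2:7].C[C:3](=[O:9])[O:8][OH:1]>>CC(=O)N(C)[C@@:5]1(C)[CH2:7][O:1]1.C[C:3]([OH:9])=[O:8]`.

I read the drawing. C5 and C7 are joined by a double bond. C5 also bears a methyl group and the amide nitrogen. C7 is a terminal methylene. In partner B, O1 is the outer oxygen of the peroxide and carries H1. O8 links O1 to C3, and O9 is the carbonyl oxygen on C3. C7-O1 forms and C5-O1 forms, so a three-membered ring closes. O1-O8 breaks. O1-H1 breaks and H1-O9 forms, so the hydrogen changes oxygen.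

Now the forecast. The forecaster pictured one transfer of O1 to both carbons through a single saddle point. It reasoned that the nitrogen on C5 pushes electron density into the double bond. The forecaster thought that C7 would be the nucleophilic end, so O1 should come closer to C7 than to C5. It reasoned that the hydrogen shift would trail the oxygen transfer. H1 should then still sit on O1 at the saddle point, only slightly stretched. The forecaster argued that long carbon-oxygen contacts and an unmoved hydrogen should mean an early saddle point. For the barrier, the forecaster assumed a usual value for ordinary alkenes, and it expected the nitrogen to bring that value down somewhat.

On to the calculation. I take geometry before energy. The closer carbon contact comes out as C7-O1 at 2.11 Å at the transition state. The forecast of 2.02 Å for C7-O1 came out 0.09 Å too short, which counts as a hit. I check the other carbon: C5-O1 at the transition state, 2.37 Å, is longer than C7-O1, 2.11 Å. Next the hydrogen. The optimised saddle point has O1-H1 at 0.99 Å at the transition state. For that bond, the forecast of 1.01 Å for O1-H1 came out 0.02 Å too long, which counts as a hit. The receiving oxygen is still distant, with H1-O9 at 1.74 Å. The peroxide bond is the remaining one. It starts as O1-O8 at 1.43 Å at the reactant end of the path and is found as O1-O8 at 1.79 Å at the transition state.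

How far has each bond come? One convention is needed: by bond order is meant the Wiberg bond order in the IAO basis, by charge the IAO charge, at B3LYP-D3(BJ)/def2-SVP. I go bond by bond. O1-O8 has made 42% of its change in bond order at the transition state. C7-O1 has made 33% of its change in bond order, and C5-O1 has made 14% of its change in bond order. For the hydrogen pair, H1-O9 has made 15% of its change in bond order, while O1-H1 has made -5% of its change in bond order. I commit to the overall figure: on average the several forming and breaking bonds stand at 20% of their change in bond order. Where the saddle point sits on the path: the blind forecast that the transition state would be early holds: this is an early transition state.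

What about the course of the path? The path runs in two stages through a single transition state, with no minimum between them. Along the path C5-O1 lags behind C7-O1. Along the path O1-O8 changes before O1-H1. Charge moves as well: partner A has given up 0.34 e of charge at the transition state.

Last, the energies. The convention comes here: unless something else is named, an energy here is an electronic energy at ωB97M-V/def2-TZVP on geometries from B3LYP-D3(BJ)/def2-SVP in the gas phase, and a barrier is counted from the separated molecules. The step ends with a -52.9 kcal/mol reaction energy in electronic energy between the separate, relaxed molecules of the two sides at ωB97M-V/def2-TZVP//B3LYP-D3(BJ)/def2-SVP in the gas phase. What does it cost to bend the partners into shape? The electronic distortion energy of partner B at B3LYP-D3(BJ)/def2-SVP in the gas phase, 22.3 kcal/mol, is larger than that of partner A, 7.1 kcal/mol. Against that stands an electronic interaction energy of -21.8 kcal/mol between the two distorted partners at the transition state at B3LYP-D3(BJ)/def2-SVP in the gas phase. The geometry level by itself yields a 7.7 kcal/mol barrier in electronic energy above the separated molecules at B3LYP-D3(BJ)/def2-SVP in the gas phase. The climb I care about is a 20.2 kcal/mol barrier in electronic energy above the separated molecules at ωB97M-V/def2-TZVP//B3LYP-D3(BJ)/def2-SVP in the gas phase. As to its height, the blind forecast of 13.0 kcal/mol for the barrier in electronic energy above the separated molecules at ωB97M-V/def2-TZVP//B3LYP-D3(BJ)/def2-SVP in the gas phase came out 7.2 kcal/mol too low.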